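Student: If a paper quotes a barrier for this ring contraction, how far does that number depend on the level at which it was evaluated?

Tutor: Let us start with the molecule itself, `C1C[CH:3]([O-:2])[CH2:7]C[C:4]1=[NH2+:9]`. It is a six-membered carbon ring. C3 carries the negatively charged oxygen O2, and on the opposite side of the ring C4 is doubly bonded to the positively charged nitrogen N9. C7 is a methylene group bonded to C3, and one further methylene group separates it from C4. Now look at the product, `C(C[CH:3]=[O:2])[C:4]1([NH2:9])C[CH2:7]1`. There C4 bears an amino group and belongs to a three-membered ring that also contains C7, while C3 has become the carbon of an aldehyde at the end of a chain. Reading the two drawings against each other tells us what has to happen. C4-C7 forms. C7-C3 breaks. C4-N9 drops to a single bond, and C3-O2 rises to a double bond. The formal charges on O2 and N9 are both gone in the product.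

All of this takes place in one step, through one saddle point. How high does that saddle point lie above the reactant minimum, and what lies at the other end of the path? Before any energy, the convention: what follows is electronic energy at B3LYP-D3(BJ)/def2-SVP in the gas phase wherever nothing else is named, with each barrier counted from the minimum at the reactant end of the path. For this step the optimisation yields a barrier of 7.4 kcal/mol in electronic energy above the minimum at the reactant end of the path at B3LYP-D3(BJ)/def2-SVP in the gas phase. At the product end stands a -39.0 kcal/mol reaction energy in electronic energy between the minima at the two ends of the path at B3LYP-D3(BJ)/def2-SVP in the gas phase.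

Now your question. The other levels are single points on these same optimised structures. What does the same functional give once the dispersion correction is left off? The result is a barrier of 7.6 kcal/mol in electronic energy above the minimum at the reactant end of the path at B3LYP/def2-SVP//B3LYP-D3(BJ)/def2-SVP in the gas phase, and going from B3LYP-D3(BJ)/def2-SVP to B3LYP/def2-SVP//B3LYP-D3(BJ)/def2-SVP, in electronic energy in the gas phase, moves the barrier, counted from the minimum at the reactant end of the path, by 0.3 kcal/mol, which counts as about the same. The accompanying value for the whole step is a -39.5 kcal/mol reaction energy in electronic energy between the minima at the two ends of the path at B3LYP/def2-SVP//B3LYP-D3(BJ)/def2-SVP in the gas phase.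

And what of the remaining level, which has both another functional and another basis set? Here the single points yield a barrier of 8.6 kcal/mol in electronic energy above the minimum at the reactant end of the path at ωB97M-V/def2-TZVP//B3LYP-D3(BJ)/def2-SVP in the gas phase, beside a -41.8 kcal/mol reaction energy in electronic energy between the minima at the two ends of the path at ωB97M-V/def2-TZVP//B3LYP-D3(BJ)/def2-SVP in the gas phase. As for the shift, going from B3LYP-D3(BJ)/def2-SVP to ωB97M-V/def2-TZVP//B3LYP-D3(BJ)/def2-SVP, in electronic energy in the gas phase, raises the barrier, counted from the minimum at the reactant end of the path, by 1.2 kcal/mol.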